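What could the forecaster see? It had the structures, the bonds that change, the level and the medium, and it had none of the calculation's numbers: no energy, no length, no bond order. The drawing is `CC(=O)Oc1cc[n:4]cc1.[CH2:1]1[O:3][O:6]1>>CC(=O)Oc1cc[n+:4]([O-:3])cc1.[CH2:1]=[O:6]`. The step drawn here, read from left to right, is an oxidation of a pyridine at nitrogen to its N-oxide by a dioxirane. Partner A is `CC(=O)Oc1cc[n:4]cc1`, which bears N4, and partner B is `[CH2:1]1[O:3][O:6]1`, which bears C1, O3 and O6. Partner B is a three-membered ring of one carbon and two oxygens, and partner A is a six-membered ring with an ester group on the carbon opposite its nitrogen. On the drawing N4-O3 forms, O3-O6 breaks, O3-C1 breaks, and O6-C1 rises to a double bond.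

What can be reasoned from that much? The forecaster reasoned that the lone pair on N4 would attack O3 of the peroxide ring. It judged that the ester group would leave the nucleophilicity of the nitrogen nearly unchanged. The forecaster thought the dioxirane a strong oxidant because its weak oxygen-oxygen bond would give way and the leaving fragment would be a very stable carbonyl. From these points the forecaster guessed a figure for the barrier above the complex. The forecaster reasoned that a strongly exothermic transfer to a good nucleophile should place the transition state early. It expected O3-O6 to advance most, and it expected O3-C1 to stretch only slightly from its ring value because the carbonyl would form mainly after the peroxide bond had gone. The forecaster guessed a length for each of these two bonds at the transition state.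

Each of these claims now needs its number. To count anything at all one has to fix the yardstick: unless the sentence names something else, read every energy as electronic energy at ωB97M-V/def2-TZVP on geometries from B3LYP-D3(BJ)/def2-SVP in the gas phase and every barrier as measured from the complex of the two partners. How high is the saddle point? One set of structures, the saddle point and the minima on both sides as optimised at B3LYP-D3(BJ)/def2-SVP, gives a barrier in electronic energy above the complex of the two partners in the gas phase of 16.8 kcal/mol at B3LYP-D3(BJ)/def2-SVP, 30.2 kcal/mol at M06-2X/6-31G(d), 21.0 kcal/mol at ωB97X-D/6-311+G(d,p), 24.8 kcal/mol at ωB97X-D/def2-SVP and 25.3 kcal/mol at ωB97M-V/def2-TZVP. The blind forecast of 11.0 kcal/mol for the barrier in electronic energy above the complex of the two partners at ωB97M-V/def2-TZVP//B3LYP-D3(BJ)/def2-SVP in the gas phase turned out 14.3 kcal/mol too low.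

What does reaching that point cost each partner? The electronic distortion energy of partner A at B3LYP-D3(BJ)/def2-SVP in the gas phase, 1.7 kcal/mol, is smaller than that of partner B, 33.2 kcal/mol. Against that stands an electronic interaction energy of -24.8 kcal/mol between the two distorted partners at the transition state at B3LYP-D3(BJ)/def2-SVP in the gas phase. And which pair of frontier orbitals lies closer in energy? The gap from the HOMO of partner B to the LUMO of partner A at B3LYP-D3(BJ)/def2-SVP, 6.5 eV, is larger than the gap from the HOMO of partner A to the LUMO of partner B at B3LYP-D3(BJ)/def2-SVP, 6.2 eV.

Next, the geometry, one bond at a time. Take the peroxide bond: the path starts with O3-O6 at 1.49 Å at the reactant end of the path, and the saddle point has O3-O6 at 1.95 Å at the transition state. The forecast of 1.95 Å for O3-O6 turned out exactly right, which counts as a hit. For the ring's carbon-oxygen bond that will open, the path starts with O3-C1 at 1.38 Å at the reactant end of the path, and the saddle point has O3-C1 at 1.45 Å at the transition state. The forecast of 1.47 Å for O3-C1 turned out 0.02 Å too long, which counts as a hit. The new bond to nitrogen still needs a place on this scale: the calculation has N4-O3 at 1.77 Å, and the path ends with N4-O3 at 1.28 Å at the product end of the path.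

Next come charges and bond orders. The bond orders are of Wiberg's kind, in the IAO basis and the charges are IAO charges, at B3LYP-D3(BJ)/def2-SVP. Which way does the charge run? Partner A has given up 0.48 e of charge at the transition state, and partner B has taken up 0.48 e of charge at the transition state. Atom by atom, the nitrogen carries -0.29 e on N4 at the reactant end of the path and then -0.01 e on N4 at the transition state. The departing oxygen carries -0.23 e on O6 at the reactant end of the path and then -0.49 e on O6 at the transition state.

What remains of the bonds themselves? The optimised saddle point has a bond order of 0.52 for N4-O3, a bond order of 0.44 for O3-O6 and a bond order of 0.83 for O3-C1. Beside these stands a bond order of 1.19 for O6-C1. How far has each bond come? N4-O3 has made 41% of its change in bond order, O3-O6 has made 56% of its change in bond order and O3-C1 has made 14% of its change in bond order. The three forming and breaking bonds have made 37% of their change in bond order on average, with a synchronicity of 0.69 at the transition state. How many stages are there, and in what sequence? The path has a single stage, and along the path O3-O6 changes before O3-C1. The blind forecast that the transition state would be early holds: the transition state is early.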